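`Cl[c:6]1o[cH:7][cH:4][cH:8]1.CO/[CH:5]=[CH:9]/C=O`

Let us start at the board with the structures and nothing else. We draw the same furan every time, `Cl[c:6]1[cH:8][cH:4][cH:7]o1`. Its two carbons next to the ring oxygen are the ones that react: C6 carries the chlorine and C7 carries a hydrogen. C8 is bonded to C6, C4 is bonded to C7, and C8 and C4 are bonded to each other. The partner brings an alkene with two carbons, C9 and C5, and we take the methoxy member as our drawing, `CO/[CH:5]=[CH:9]/C=O`. C9 carries the aldehyde group and C5 carries the group that varies. The whole change, for this member, reads `Cl[c:6]1o[cH:7][cH:4][cH:8]1.CO/[CH:5]=[CH:9]/C=O>>CO[C@H:5]1[C@H:7]2O[C@:6](Cl)([CH:8]=[CH:4]2)[C@@H:9]1C=O`.

What must happen on the board? Two bonds form, C6-C9 and C7-C5, and the reacting atoms C6, C8, C4, C7, C5 and C9 form a ring of six atoms. C8-C4 rises to a double bond. C6-C8 drops to a single bond, C4-C7 drops to a single bond, and C9-C5 drops to a single bond. In the drawn product, `CO[C@H:5]1[C@@H:7]2[CH:4]=[CH:8][C@@:6](Cl)(O2)[C@@H:9]1C=O`, the oxygen is still bonded to both C6 and C7, and the chlorine is still on C6.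

Now we go down the five members: methoxy, ethyl, 2-furyl, chloro and trifluoromethyl. Only the group on C5 changes, and it sits directly on a reacting atom, the carbon that bonds to C7. Its neighbour C9 holds the aldehyde group throughout. We can sort the members by the atom joined to C5. The methoxy group joins through oxygen, the chloro group is a chlorine on C5, and the ethyl, 2-furyl and trifluoromethyl groups all join through carbon. Among those three, the ethyl carbon carries two hydrogens and a further carbon, and the trifluoromethyl carbon carries three fluorines. The 2-furyl carbon belongs to a second furan ring, a ring of five atoms as drawn, with no chlorine on it.

Before any number goes up, what would one guess from these drawings alone? The forecaster pictured an electron-rich diene meeting an electron-poor dienophile, and it reasoned that the barrier would follow chiefly the electron-accepting power of the group on C5. The forecaster reasoned that the trifluoromethyl group would withdraw strongly and give nothing back to the alkene, and that this member would have the lowest barrier. The forecaster expected that the chloro group would withdraw inductively and donate only somewhat, and that its barrier would be the second lowest. The forecaster thought that the 2-furyl group would spread the accepting orbital and weaken the activation, and that contact between its flat ring and the diene would help, placing it third. The forecaster judged that the ethyl group would be a mild donor with no compensating attraction, and that this member would be slower. The forecaster expected that the methoxy group would be a strong donor conjugated with the aldehyde, and that this push-pull alkene would have the highest barrier of all.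

Now to the calculation, and first its terms: the level is ωB97M-V/def2-TZVP//B3LYP-D3(BJ)/def2-SVP in the gas phase and the energies are given in electronic energy, unless something else is named; a barrier is counted from the separated molecules. As for the five barriers, the blind forecast that the barriers would rise in the order the trifluoromethyl member, the chloro member, the 2-furyl member, the ethyl member and the methoxy member holds as far as the calculation tells them apart: in rising order of the barrier in electronic energy above the separated molecules at ωB97M-V/def2-TZVP//B3LYP-D3(BJ)/def2-SVP in the gas phase: the trifluoromethyl member, 14.6 kcal/mol; the chloro member, 19.4 kcal/mol, and the ethyl member, 19.6 kcal/mol, and the 2-furyl member, 20.0 kcal/mol, about the same; the methoxy member, 25.8 kcal/mol. The calculation gives a range of 11.2 kcal/mol between the lowest and the highest value of the barrier in electronic energy above the separated molecules at ωB97M-V/def2-TZVP//B3LYP-D3(BJ)/def2-SVP in the gas phase in the series.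

Which other quantity moves from member to member? We take one at a time, and the reaction energy comes up now. In rising order of the reaction energy in electronic energy between the separate, relaxed molecules of the two sides at ωB97M-V/def2-TZVP//B3LYP-D3(BJ)/def2-SVP in the gas phase: the trifluoromethyl member, -19.0 kcal/mol; the chloro member, -15.0 kcal/mol; the ethyl member, -13.9 kcal/mol; the 2-furyl member, -10.1 kcal/mol; the methoxy member, -7.4 kcal/mol. Does the reaction energy go along with the barrier here? Among the five members, in every pair that differs in both, the lower barrier in electronic energy above the separated molecules at ωB97M-V/def2-TZVP//B3LYP-D3(BJ)/def2-SVP in the gas phase goes with the lower reaction energy between the separate, relaxed molecules of the two sides. Now the two new bonds at the transition state, each on its own. In rising order of the length of C6-C9 at the transition state: the 2-furyl member, 2.27 Å; the methoxy member, 2.39 Å; the trifluoromethyl member, 2.50 Å; the ethyl member, 2.54 Å; the chloro member, 2.65 Å. Does the C6-C9 distance go along with the barrier? Among the five members, in four of the seven pairs that differ in both, the lower barrier in electronic energy above the separated molecules at ωB97M-V/def2-TZVP//B3LYP-D3(BJ)/def2-SVP in the gas phase goes with the longer C6-C9 distance at the transition state, in the other three with the shorter: the two do not go one way together. Now the C7-C5 distance. The optimised structures have C7-C5 measuring 1.79 Å at the transition state of the methoxy member, C7-C5 measuring 1.84 Å at the transition state of the chloro member and C7-C5 measuring 1.87 Å at the transition state of the ethyl member. Beside them we write C7-C5 measuring 1.92 Å at the transition state of the trifluoromethyl member and C7-C5 measuring 1.93 Å at the transition state of the 2-furyl member. Does the C7-C5 distance go along with the barrier? Among the five members, in every pair that differs in both, the lower barrier in electronic energy above the separated molecules at ωB97M-V/def2-TZVP//B3LYP-D3(BJ)/def2-SVP in the gas phase goes with the longer C7-C5 distance at the transition state; in one further pair the barrier differs though that distance does not. Now the bond orders: the bond orders are of Wiberg's kind, in the IAO basis, at B3LYP-D3(BJ)/def2-SVP.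

We begin with the bond that joins C6 to C9. In rising order of the share of its change in bond order that C6-C9 has made at the transition state: the chloro member, 20%, and the ethyl member, 23%, and the trifluoromethyl member, 24%, about the same; the methoxy member, 31%, and the 2-furyl member, 36%, about the same. For the other new bond, C7-C5 has made 70% of its change in bond order at the transition state of the methoxy member, and C7-C5 has made 64% of its change in bond order at the transition state of the chloro member. Next on the board, C7-C5 has made 61% of its change in bond order at the transition state of the ethyl member, and C7-C5 has made 57% of its change in bond order at the transition state of the trifluoromethyl member. The column closes with this clause: C7-C5 has made 58% of its change in bond order at the transition state of the 2-furyl member. Setting the two new bonds of single members side by side, at the transition state of the 2-furyl member, C7-C5 is further along than C6-C9, and at the transition state of the methoxy member, C7-C5 is further along than C6-C9. For the position of the saddle point along the path, the transition state is central in all five members.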